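Start with the reactant, `CC(C)(C)[C@H]1C[C@H:8]2[CH:2]=[N:7][C@@H:9]1[N:3]=[N:1]2`: the tert-butyl group stands on the ring carbon right next to C9, and a methylene links that carbon to C8. So C9 has the substituted carbon as its neighbour and C8 has the methylene. C8, C9 and C2 each carry one hydrogen. C8 and C9 are the bridgeheads of a bicycle, with three bridges of two atoms each running between them. One bridge is N1 and N3, double-bonded to each other, with N1 on C8 and N3 on C9. Another is C2 and N7, also joined by a double bond, with C2 on C8 and N7 on C9. The third is the methylene and the carbon with the tert-butyl group, and it holds single bonds alone. Any two bridges and the bridgeheads make a six-membered ring as drawn.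

The step as drawn: `CC(C)(C)[C@H]1C[C@H:8]2[CH:2]=[N:7][C@@H:9]1[N:3]=[N:1]2>>CC(C)(C)[C@H]1C[CH:8]=[CH:2][N:7]=[CH:9]1.[N:1]#[N:3]`. On the right stand a six-membered ring, `CC(C)(C)[C@@H]1C=NC=CC1`, and dinitrogen, `N#N`.

Reading across, the nitrogen bridge leaves as a unit. Two bonds break, C8-N1 and N3-C9, and no bond forms between atoms that were apart. N1-N3 rises to a triple bond. Then the valences freed at C8 and C9 have to go into the remaining ring: C8-C2 rises to a double bond, C9-N7 rises to a double bond, and N7-C2 drops to a single bond. The four atoms C8, C2, N7 and C9 end up in a row of double, single, double. The methylene and the carbon with the tert-butyl group pass through with their bonds unchanged and close the ring between C8 and C9. C8 and C9 are stereocentres on the left, and on the right the carbon with the tert-butyl group is the one stereocentre.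

Each number in a solvent rests on single points at the gas-phase geometries, in electronic energy at B3LYP-D3(BJ)/def2-SVP, and is set against the gas phase; the barrier is counted from the minimum at the reactant end of the path; up to 0.5 kcal/mol counts as about the same.

For this loss of dinitrogen the calculation gives a barrier of 7.5 kcal/mol in the gas phase.

The conductor-like model raises the barrier by 1.9 kcal/mol in acetonitrile and raises it by 1.0 kcal/mol in toluene.

SMD raises the barrier by 2.4 kcal/mol in acetonitrile and raises it by 1.3 kcal/mol in toluene.

The conductor-like model and SMD lie within 0.5 kcal/mol of each other in the barrier, for each solvent.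

Charges are IAO charges.

The labelled atoms are the bridgeheads C8 and C9, C2 and N7 of the carbon-nitrogen bridge, and N1 and N3 of the nitrogen bridge; at them C8-N1 and N3-C9 break, C8-C2 and C9-N7 rise to double bonds, N7-C2 drops to a single bond and N1-N3 rises to a triple bond.

The labelled atoms bear about as much charge, whatever its sign, at the transition state as at the reactant end of the path.

Of every 100 steps computed alike whose labelled atoms bear about as much charge, signs aside, at the transition state, acetonitrile in the conductor-like model lowers the barrier in 51, leaves it about the same in 33 and raises it in 16: this step is one of the 16 with the higher barrier; in SMD acetonitrile raises this step's barrier.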